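`CC(C)C[C@@H:8]1[CH:2]=[CH:4][S:1]1`

Notes on a small sulfur ring. The four-membered ring holds S1, C8, C2 and C4. C8 carries an isobutyl group and one hydrogen, and it is the one ring carbon with a substituent. C2 and C4 carry one hydrogen each, and S1 is bonded to both C8 and C4. The whole step as drawn: `CC(C)C[C@@H:8]1[CH:2]=[CH:4][S:1]1>>CC(C)C/[CH:8]=[CH:2]/[CH:4]=[S:1]`.

As drawn, from left to right, this step is a four-electron ring opening of a 2H-thiete.

Convention for these notes: bond orders are Wiberg bond orders in the IAO basis and charges are IAO charges, at B3LYP-D3(BJ)/def2-SVP.

Now the bookkeeping from the drawing. S1-C8 breaks, so the ring opens. One bond breaks and none forms. S1-C4 rises to a double bond, C2-C8 rises to a double bond, and C4-C2 drops to a single bond. That leaves some open questions. How stretched is the breaking bond at the saddle point? How far has it gone by then, and where do the three other bonds stand? Which of S1 and C8 takes up electrons as the two atoms part?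

Distance comes first. The ring in the calculation has an S1-C8 distance of 1.90 Å at the reactant end of the path, and the optimised saddle point has an S1-C8 distance of 2.49 Å at the transition state. Turning to bonding at that saddle point, the structure has an S1-C8 bond order of 0.56, and S1-C8 has covered 49% of the way to its product bond order. The same structure has an S1-C4 bond order of 1.38, a C2-C8 bond order of 1.29 and a C4-C2 bond order of 1.58.

On to the electrons. The ring has S1 with a charge of 0.08 e at the reactant end of the path and C8 with a charge of -0.13 e. The saddle point has S1 with a charge of -0.10 e at the transition state and C8 with a charge of 0.00 e.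

Where does this structure lie between ring and open chain? This is a central transition state, and along the path the bonds change in one stage.

Energies last: the level is ωB97M-V/def2-TZVP//B3LYP-D3(BJ)/def2-SVP in the gas phase, the energies are given in free energy (harmonic, 1 M) and a barrier is counted from the minimum at the reactant end of the path, unless something else is named. How high is the climb? Reaching the saddle point takes a barrier of 23.7 kcal/mol at ωB97M-V/def2-TZVP//B3LYP-D3(BJ)/def2-SVP in the gas phase, in free energy (harmonic, 1 M), above the minimum at the reactant end of the path. The step ends at `CC(C)C/C=C/C=S`, with a reaction energy of -4.9 kcal/mol at ωB97M-V/def2-TZVP//B3LYP-D3(BJ)/def2-SVP in the gas phase, in free energy (harmonic, 1 M), between the minima at the two ends of the path.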